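The step `CO/[C:2](=[N:4]\C)[N-:3][N+:8]#[C:9]c1cccc([N+](=O)[O-])c1>>CO[c:2]1[n:4](C)[c:9](-c2cccc([N+](=O)[O-])c2)[n:8][n:3]1` has one bond to make, C9-N4, and none to break. The step drawn here, read from left to right, is a ring closure of an N-imidoyl nitrile imine to a 4H-1,2,4-triazole. What sits at and beside the reacting atoms? C9 carries the nitrophenyl ring, N4 carries a methyl group, and C2, bonded to N4, carries the methoxy group. Formally, N3 bears the negative charge and N8 the positive one. The chain runs N4, C2, N3, N8, C9, so joining its ends closes a ring. The product holds a five-membered ring.

The drawing leaves several things open. Does the new bond arrive by itself, or do the bonds along the chain shift with it? Does charge move at the two ends? How high is the climb, and where does it end? A sceptic also asks whether the structure in hand is a saddle point at all. The optimised structure has a single imaginary frequency of 187i cm-1.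

How far apart are the two ends there? The geometry has C9-N4 at 2.48 Å at the transition state, against C9-N4 at 1.39 Å at the product end of the path. A distance is one thing and bonding another. For the second, by bond order is meant the Wiberg bond order in the IAO basis, by charge the IAO charge, at B3LYP-D3(BJ)/def2-SVP. How far has the new bond come? The calculation has a C9-N4 bond order of 0.17 at the transition state, and C9-N4 stands at 11% of its change in bond order. The transition state is early.

What of the chain between the ends? Along it stand an N3-C2 bond order of 1.10 at the transition state, a C9-N8 bond order of 2.19 and a C2-N4 bond order of 1.67.

Has the charge at the ends moved? The two atoms begin with C9 with a charge of 0.08 e at the reactant end of the path and N4 with a charge of -0.40 e. The same atoms then show C9 with a charge of 0.15 e at the transition state and N4 with a charge of -0.38 e.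

Does any intermediate interrupt the way from reactant to product? The path runs in one stage.

Now the cost, and a word on the energies ahead of it: unless the sentence names something else, read every energy as electronic energy at ωB97M-V/def2-TZVP on geometries from B3LYP-D3(BJ)/def2-SVP in the gas phase and every barrier as measured from the reactant at its lowest located minimum. The calculation puts the step at a barrier of 4.8 kcal/mol above the reactant at its lowest located minimum, in electronic energy at ωB97M-V/def2-TZVP//B3LYP-D3(BJ)/def2-SVP in the gas phase. The step ends with a reaction energy of -60.6 kcal/mol between the reactant and the product, each at its lowest located minimum, in electronic energy at ωB97M-V/def2-TZVP//B3LYP-D3(BJ)/def2-SVP in the gas phase.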